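`C[C:6](=O)[C@@H:7](C)/[C:5](N)=[N:1]/O`

At the saddle point of this step the reacting atoms form a ring of four atoms, C6, C7, C5 and N1, and the reaction as drawn is `C[C:6](=O)[C@@H:7](C)/[C:5](N)=[N:1]/O>>C[C:6](=O)[N:1](O)/[C:5](N)=[CH:7]\C`.

What do the structures say has to happen? In the reactant, C7 carries a hydrogen, a methyl group, the acetyl carbon C6 and C5. C5 bears an amino group and is double-bonded to N1, and N1 carries the hydroxy group. In the product, C6 stands on N1, still with its oxygen and its methyl group, while C7 keeps its hydrogen and its methyl group. The acetyl group has moved from C7 to N1. The new bond C6-N1 forms and C7-C6 breaks. C7-C5 rises to a double bond, and C5-N1 drops to a single bond.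

On which structures do the energies rest? The saddle point and the minima on both sides were optimised at B3LYP-D3(BJ)/def2-SVP in the gas phase, and every other level here is a single point on those structures. That leaves three questions open. How high is this saddle point at the geometry's own level? What do the other levels give for it? How far do their numbers differ from the first?

Energies are given in electronic energy at B3LYP-D3(BJ)/def2-SVP in the gas phase, unless something else is named, and a barrier is counted from the minimum at the reactant end of the path. The step faces a barrier of 52.0 kcal/mol in electronic energy above the minimum at the reactant end of the path at B3LYP-D3(BJ)/def2-SVP in the gas phase. Now the other levels. The first single point on these structures gives a barrier of 52.2 kcal/mol in electronic energy above the minimum at the reactant end of the path at B3LYP/def2-SVP//B3LYP-D3(BJ)/def2-SVP in the gas phase. A second single point yields a barrier of 53.9 kcal/mol in electronic energy above the minimum at the reactant end of the path at M06-2X/def2-TZVP//B3LYP-D3(BJ)/def2-SVP in the gas phase. A third returns a barrier of 53.9 kcal/mol in electronic energy above the minimum at the reactant end of the path at ωB97M-V/def2-TZVP//B3LYP-D3(BJ)/def2-SVP in the gas phase.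

What separates the two ends of the path, the minimum with the acetyl group on C7 and the minimum with it on N1? The optimised structures give a reaction energy in electronic energy between the minima at the two ends of the path at B3LYP-D3(BJ)/def2-SVP in the gas phase that comes to 6.0 kcal/mol. Single points on the same pair of minima give a reaction energy in electronic energy between the minima at the two ends of the path at B3LYP/def2-SVP//B3LYP-D3(BJ)/def2-SVP in the gas phase that comes to 6.1 kcal/mol. The next single point brings a reaction energy in electronic energy between the minima at the two ends of the path at M06-2X/def2-TZVP//B3LYP-D3(BJ)/def2-SVP in the gas phase that comes to 8.0 kcal/mol. The last one brings a reaction energy in electronic energy between the minima at the two ends of the path at ωB97M-V/def2-TZVP//B3LYP-D3(BJ)/def2-SVP in the gas phase that comes to 9.2 kcal/mol.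

How far does each single-point barrier stand from the barrier at the geometry's own level? Taking the levels in the same order, set against B3LYP-D3(BJ)/def2-SVP, B3LYP/def2-SVP//B3LYP-D3(BJ)/def2-SVP moves the barrier, counted from the minimum at the reactant end of the path, by 0.2 kcal/mol, which counts as about the same, both in electronic energy in the gas phase. Next, set against B3LYP-D3(BJ)/def2-SVP, M06-2X/def2-TZVP//B3LYP-D3(BJ)/def2-SVP raises the barrier, counted from the minimum at the reactant end of the path, by 1.9 kcal/mol, both in electronic energy in the gas phase. Last, set against B3LYP-D3(BJ)/def2-SVP, ωB97M-V/def2-TZVP//B3LYP-D3(BJ)/def2-SVP raises the barrier, counted from the minimum at the reactant end of the path, by 1.9 kcal/mol, both in electronic energy in the gas phase.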